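`C[N+:2](=[CH2:7])[CH2-:6].COC[CH:9]=[CH2:3]`

I begin with the atoms that will react and what sits on them. The dipole has three of them in a row: C6, N2, C7. N2 carries a methyl group and the formal positive charge. C6 is a bare methylene end with the formal negative charge. C7 is joined to N2 by a drawn double bond. The alkene is the same in every member. Its C3 is a bare methylene end. Its C9 carries a methoxymethyl group.

I write down the plainest case: `C[N+:2](=[CH2:7])[CH2-:6].COC[CH:9]=[CH2:3]>>COC[C@H:9]1[CH2:6][N:2](C)[CH2:7][CH2:3]1`.

Now what happens to these atoms. Two bonds form: C7-C3 and C6-C9. C3-C9 drops to a single bond, and so does N2-C7. The product is a ring of five atoms: N2, C6, C9, C3 and C7. All four members share that much. I commit to this drawing and move on.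

What differs sits on C7 and nowhere else. In the hydrogen member, C7 is a second bare methylene end: `[CH2:7]=[N+:2]([CH2-:6])C`. In the vinyl member it bears a vinyl group: `C=C/[CH:7]=[N+:2](/[CH2-:6])C`. The methyl member has a saturated carbon there: `[CH2-:6]/[N+:2](C)=[CH:7]/C`. The acetyl member has a carbonyl carbon there: `[CH2-:6]/[N+:2](C)=[CH:7]/C(C)=O`. So I sort them by what touches C7. Vinyl and acetyl each put a double bond on the atom bonded to C7. Methyl puts a saturated carbon on it. Hydrogen puts no carbon on it at all. C7 is a reacting atom, so each group sits directly on the spot where a new bond will form.

What would one expect from the structures alone? The forecaster reasoned that the barrier would follow how much the group on C7 would stabilize and delocalize the dipole. It thought that the hydrogen dipole would be the least stabilized. The forecaster expected that this member would reach its transition state most easily. The forecaster argued that methyl would perturb the dipole only weakly. A methyl group should cost a little. A vinyl group should delocalize the dipole and lower its ground state. That group should also spread the reacting orbital away from C7. It should cost more than methyl. The forecaster judged that acetyl would be the strongest stabilizer. It reasoned that the carbonyl would pull charge out of the dipole. That should lower the frontier orbital and make a poorer partner for the alkene. The forecaster concluded that the barriers would rise from hydrogen through methyl and vinyl to acetyl.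

I need a convention for every energy from here on: the level is ωB97M-V/def2-TZVP//B3LYP-D3(BJ)/def2-SVP in the gas phase, the energies are given in electronic energy and a barrier is counted from the separated molecules, unless something else is named.

Now the barriers. The blind forecast that the barriers would rise in the order the hydrogen member, the methyl member, the vinyl member and the acetyl member does not hold: in rising order of the barrier in electronic energy above the separated molecules at ωB97M-V/def2-TZVP//B3LYP-D3(BJ)/def2-SVP in the gas phase: the methyl member, -3.9 kcal/mol; the hydrogen member, -1.5 kcal/mol; the vinyl member, -0.4 kcal/mol; the acetyl member, 3.3 kcal/mol. The four members span a range of 7.2 kcal/mol between the lowest and the highest value of the barrier in electronic energy above the separated molecules at ωB97M-V/def2-TZVP//B3LYP-D3(BJ)/def2-SVP in the gas phase in the series.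

I turn from energy to geometry. The contact I want is the one between C7 and C3, on the carbon that carries the group. The calculation finds a C7-C3 distance of 2.49 Å at the transition state of the hydrogen member and a C7-C3 distance of 2.47 Å at the transition state of the vinyl member. Beside these stand a C7-C3 distance of 2.53 Å at the transition state of the methyl member and a C7-C3 distance of 2.45 Å at the transition state of the acetyl member.

Distances give me positions. For the change in the bonds I need a definition: by bond order is meant the Wiberg bond order in the IAO basis, by charge the IAO charge, at B3LYP-D3(BJ)/def2-SVP.

How far have the two forming bonds come? On average the two forming bonds stand at 21% of their change in bond order at the transition state of the hydrogen member, and on average the two forming bonds stand at 24% of their change in bond order at the transition state of the vinyl member. On average the two forming bonds stand at 17% of their change in bond order at the transition state of the methyl member, and on average the two forming bonds stand at 30% of their change in bond order at the transition state of the acetyl member. The transition state is early in all four members.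

How evenly do the two bonds change? In rising order of the synchronicity at the transition state: the acetyl member, 0.87, and the vinyl member, 0.91, about the same; the hydrogen member, 0.98, and the methyl member, 1.00, about the same. I set the two bonds one against the other. At the transition state of the hydrogen member, C7-C3 and C6-C9 are about equally far along. C6-C9 and C7-C3 are about equally far along at the transition state of the methyl member, and C6-C9 and C7-C3 are about equally far along at the transition state of the vinyl member.

Now the energy of the whole reaction. In rising order of the reaction energy in electronic energy between the separate, relaxed molecules of the two sides at ωB97M-V/def2-TZVP//B3LYP-D3(BJ)/def2-SVP in the gas phase: the methyl member, -79.8 kcal/mol; the hydrogen member, -75.9 kcal/mol; the vinyl member, -71.6 kcal/mol; the acetyl member, -61.7 kcal/mol. Does the reaction energy go along with the barrier here? Among the four members, the reaction energy between the separate, relaxed molecules of the two sides rises with the barrier in electronic energy above the separated molecules at ωB97M-V/def2-TZVP//B3LYP-D3(BJ)/def2-SVP in the gas phase.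

I go on to the ends of the dipole, starting with C7, the carbon with the group. In rising order of the charge on C7 at the transition state: the hydrogen member, -0.29 e; the acetyl member, -0.17 e; the methyl member, -0.13 e, and the vinyl member, -0.11 e, about the same. Does the charge on C7 go along with the barrier here? Among the four members, in three of the five pairs that differ in both, the lower barrier in electronic energy above the separated molecules at ωB97M-V/def2-TZVP//B3LYP-D3(BJ)/def2-SVP in the gas phase goes with the less negative charge on C7 at the transition state, in the other two with the more negative: the two do not go one way together; in one further pair the barrier differs though that charge does not.

I move on to C6, the bare methylene end. In rising order of the charge on C6 at the transition state: the methyl member, -0.33 e, and the hydrogen member, -0.31 e, about the same; the vinyl member, -0.27 e; the acetyl member, -0.20 e. And does the charge on C6 go along with the barrier? Among the four members, in every pair that differs in both, the lower barrier in electronic energy above the separated molecules at ωB97M-V/def2-TZVP//B3LYP-D3(BJ)/def2-SVP in the gas phase goes with the more negative charge on C6 at the transition state; in one further pair the barrier differs though that charge does not.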